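`C[CH:7]=[CH2:2].N[C:5](=O)[O:1]O`

A methyl group sits on C7 of the carbon-carbon double bond of propene, and C2, at the other end of that bond, is a terminal methylene carbon. In the partner, a peroxy acid, the carbonyl carbon C5 carries an amino group and is bound to O1, which carries a hydroxy group through an oxygen-oxygen bond. The step as drawn is `C[CH:7]=[CH2:2].N[C:5](=O)[O:1]O>>C[CH:7]([O:1]O)[CH2:2][C:5](N)=O`. Sorted by what happens to the bonds, this step stands with steps that start from two molecules, from a public data set, recomputed alike, in which likewise a carbon-carbon bond forms, a carbon-oxygen bond forms, a carbon-oxygen bond breaks and a carbon-carbon double bond becomes a single bond. For the class it counts which bonds change and which of them share an atom, nothing else in the molecules; no member has more than 10 non-hydrogen atoms. The two molecules meet at four atoms: C7 and C2 of the alkene, C5 and O1 of the peroxy acid. C2-C5 forms as a new carbon-carbon bond, C7-O1 forms as a new carbon-oxygen bond, C5-O1 breaks, and C7-C2 drops to a single bond. At the saddle point the reacting atoms form a ring of four atoms. In the product, which is a single molecule, C7 bears a hydroperoxy group beside its methyl group and one hydrogen, C2 is a methylene carbon between C7 and C5, and C5 is the carbonyl carbon of a primary amide. Electronic energies in the gas phase, barriers from the separated molecules; both levels on geometries from B3LYP-D3(BJ)/def2-SVP. Between B3LYP-D3(BJ)/def2-SVP and ωB97M-V/def2-TZVP this step's barrier moves by +5.5 kcal/mol: from 46.2 kcal/mol to 51.7 kcal/mol. Eight of ten of the 179 steps of its class computed alike show a move between +2.7 kcal/mol and +9.2 kcal/mol, with a median of +5.3 kcal/mol: this step lies inside that span. For a next step of this class computed alike, add the class's median to its barrier at B3LYP-D3(BJ)/def2-SVP and allow 3.9 kcal/mol either way for the barrier at ωB97M-V/def2-TZVP: of the steps counted, eight of ten or more bear that out. This step's own barriers, 46.2 kcal/mol at B3LYP-D3(BJ)/def2-SVP and 51.7 kcal/mol at ωB97M-V/def2-TZVP, differ by 5.5 kcal/mol; with the median added the sum reads 51.5 kcal/mol and misses by 0.2 kcal/mol: within the allowance. This step belongs to the 179 steps counted.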